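The ring in which the bonds change exists at the saddle point of `[CH:4]#[N+:8][NH-:1].C[C:9]#[C:3]c1cccc(F)c1>>C[c:9]1[cH:4][n:8][nH:1][c:3]1-c1cccc(F)c1`, and it is a ring of five reacting atoms: N1, N8 and C4 from the left-hand molecule, C3 and C9 from the right-hand one.

Which atoms meet? In the drawing, C4 carries a hydrogen and is triple-bonded to N8, and N8 is bonded to N1, which carries the other hydrogen. C9 carries the methyl group, C3 carries the fluorophenyl ring, and a triple bond joins the two carbons. In the product, C4-C9 and N1-C3 are the two new bonds, so the methyl group stands on the carbon bonded to C4, and the fluorophenyl ring stands on the carbon bonded to N1. C4-N8 and C9-C3, triple bonds as drawn, stand as ring bonds of the product.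

The step drawn here, read from left to right, is a 1,3-dipolar cycloaddition of a nitrile imine to an alkyne.

At which level was this saddle point located? The saddle point and the minima on both sides were optimised at B3LYP-D3(BJ)/def2-SVP, and every other level here is a single point on those geometries.

How high is the barrier at the geometry's own level? Unless something else is named, an energy here is an electronic energy at B3LYP-D3(BJ)/def2-SVP in the gas phase and a barrier is counted from the separated molecules. The calculation gives an 8.0 kcal/mol barrier above the separated molecules, in electronic energy at B3LYP-D3(BJ)/def2-SVP in the gas phase.

What do the other levels give for this saddle point? Take an exchange of the basis set first, which comes to a 6.8 kcal/mol barrier above the separated molecules, in electronic energy at B3LYP-D3(BJ)/6-31G(d)//B3LYP-D3(BJ)/def2-SVP in the gas phase. Now the geometry's own basis set with a different functional: on those same geometries, it comes to a 7.6 kcal/mol barrier above the separated molecules, in electronic energy at PBE0-D3(BJ)/def2-SVP//B3LYP-D3(BJ)/def2-SVP in the gas phase. A third functional on that basis set comes to a 10.8 kcal/mol barrier above the separated molecules, in electronic energy at ωB97X-D/def2-SVP//B3LYP-D3(BJ)/def2-SVP in the gas phase. And when that third functional is paired with another basis set, the same geometries give a 13.3 kcal/mol barrier above the separated molecules, in electronic energy at ωB97X-D/def2-TZVP//B3LYP-D3(BJ)/def2-SVP in the gas phase.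

What separates the two ends of the step? At the geometry's own level, the computed answer is a reaction energy that comes to -106.3 kcal/mol between the separate, relaxed molecules of the two sides, in electronic energy at B3LYP-D3(BJ)/def2-SVP in the gas phase. The exchange of basis set brings a reaction energy that comes to -106.8 kcal/mol between the separate, relaxed molecules of the two sides, in electronic energy at B3LYP-D3(BJ)/6-31G(d)//B3LYP-D3(BJ)/def2-SVP in the gas phase. The second functional brings a reaction energy that comes to -116.9 kcal/mol between the separate, relaxed molecules of the two sides, in electronic energy at PBE0-D3(BJ)/def2-SVP//B3LYP-D3(BJ)/def2-SVP in the gas phase. The third brings a reaction energy that comes to -115.0 kcal/mol between the separate, relaxed molecules of the two sides, in electronic energy at ωB97X-D/def2-SVP//B3LYP-D3(BJ)/def2-SVP in the gas phase. Its pairing with the other basis set brings a reaction energy that comes to -107.0 kcal/mol between the separate, relaxed molecules of the two sides, in electronic energy at ωB97X-D/def2-TZVP//B3LYP-D3(BJ)/def2-SVP in the gas phase.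

One question remains: how far does each barrier stand from the one at the geometry's own level? Take the levels in the same order.

Set against B3LYP-D3(BJ)/def2-SVP, B3LYP-D3(BJ)/6-31G(d)//B3LYP-D3(BJ)/def2-SVP lowers the barrier, counted from the separated molecules, by 1.2 kcal/mol; both barriers are in electronic energy in the gas phase.

Set against B3LYP-D3(BJ)/def2-SVP, PBE0-D3(BJ)/def2-SVP//B3LYP-D3(BJ)/def2-SVP moves the barrier, counted from the separated molecules, by 0.4 kcal/mol: the two values count as about the same; both barriers are in electronic energy in the gas phase.

Set against B3LYP-D3(BJ)/def2-SVP, ωB97X-D/def2-SVP//B3LYP-D3(BJ)/def2-SVP raises the barrier, counted from the separated molecules, by 2.8 kcal/mol; both barriers are in electronic energy in the gas phase.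

Set against B3LYP-D3(BJ)/def2-SVP, ωB97X-D/def2-TZVP//B3LYP-D3(BJ)/def2-SVP raises the barrier, counted from the separated molecules, by 5.3 kcal/mol; both barriers are in electronic energy in the gas phase.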